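What happens in `C[C:7](=O)[OH:3].C/[CH:6]=[N:8]/O>>C[C:7](=O)[N:8](O)[CH:6](C)[OH:3]`, and what does its transition state look like?

The forecaster pictured a four-centre addition of the acid across the carbon-nitrogen double bond of the oxime. Let us read the drawing with that thought in mind. C7 is the carbonyl carbon of the acid and carries O3 as its hydroxyl oxygen. N8 is double-bonded to C6 and carries a hydroxyl group of its own. In the product N8 carries the acetyl group and C6 carries O3. So C7-N8 and O3-C6 form, C7-O3 breaks and C6-N8 drops to a single bond.

The forecaster reasoned that N8 would use its lone pair to attack C7. It expected the oxygen O3 to close onto C6 once freed from C7. The forecaster argued that a ring of four atoms should align its orbitals poorly, and that this should cost energy despite the help of a nucleophilic nitrogen and an electrophilic carbonyl. It judged that the methyl groups and the hydroxyl group on N8 would be secondary influences. The forecaster also reasoned that a contact between the acid proton and N8 would lower the starting complex, and that this would add to the climb counted from it.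

The forecaster thought the attack by nitrogen should be the most advanced part, since it could begin as a normal addition to a carbonyl. It expected C7-N8 to be clearly bonding yet short of its final length. It expected C7-O3 to be partly broken. The forecaster concluded that neither forming nor breaking would dominate and that the transition state would be central.

Now to the calculation, and to names for the two molecules: partner A is `C[C:7](=O)[OH:3]`, which bears O3 and C7, and partner B is `C/[CH:6]=[N:8]/O`, which bears C6 and N8. The path runs in one stage.

Start with the bonds at C7. C7-N8 forms. That bond ends with C7-N8 measuring 1.37 Å at the product end of the path and passes through C7-N8 measuring 1.67 Å at the transition state. The forecast of 1.75 Å for C7-N8 was 0.08 Å too long, which counts as a hit.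

C7-O3 breaks. That bond begins with C7-O3 measuring 1.34 Å at the reactant end of the path and passes through C7-O3 measuring 1.68 Å at the transition state. The forecast of 1.90 Å for C7-O3 was 0.22 Å too long.

The third partner in the ring is the bond closing onto C6, which shows O3-C6 measuring 1.95 Å on its way to O3-C6 measuring 1.41 Å at the product end of the path.

Before we ask how far each bond has come, a word on the terms: bond orders are Wiberg bond orders in the IAO basis and charges are IAO charges, at B3LYP-D3(BJ)/def2-SVP. The bond drawn double between C6 and N8 shows a C6-N8 bond order of 1.34 at the transition state. C7-N8 has made 54% of its change in bond order, and C7-O3 has made 49% of its change in bond order. O3-C6 has made 39% of its change in bond order. On average the three forming and breaking bonds stand at 47% of their change in bond order. The blind forecast that the transition state would be central holds: this is a central transition state.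

Which way does charge travel? Partner B has given up 0.21 e of charge at the transition state, and partner A has taken up 0.21 e of charge at the transition state. On the orbitals, the gap from the HOMO of partner A to the LUMO of partner B at B3LYP-D3(BJ)/def2-SVP, 7.7 eV, is larger than the gap from the HOMO of partner B to the LUMO of partner A at B3LYP-D3(BJ)/def2-SVP, 7.1 eV.

What does the climb cost? Barriers are counted from the complex of the two partners; unless something else is named they are given in electronic energy, in the gas phase, at ωB97M-V/def2-TZVP//B3LYP-D3(BJ)/def2-SVP. The 44.2 kcal/mol of electronic energy to distort partner A, the 15.0 kcal/mol of electronic energy to distort partner B and the electronic interaction energy of -11.7 kcal/mol between them add up to the barrier of 47.5 kcal/mol in electronic energy above the separated molecules at B3LYP-D3(BJ)/def2-SVP in the gas phase. The step as a whole has a reaction energy in electronic energy between the minima at the two ends of the path at ωB97M-V/def2-TZVP//B3LYP-D3(BJ)/def2-SVP in the gas phase that comes to 4.0 kcal/mol. The height we came for is a barrier of 58.6 kcal/mol in electronic energy above the complex of the two partners at ωB97M-V/def2-TZVP//B3LYP-D3(BJ)/def2-SVP in the gas phase. On that height, the blind forecast of 40.0 kcal/mol for the barrier in electronic energy above the complex of the two partners at ωB97M-V/def2-TZVP//B3LYP-D3(BJ)/def2-SVP in the gas phase was 18.6 kcal/mol too low.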